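What can be read off the structures before any energy is asked for? In the reactant `[H]/N=[C:9](/N/[C:5](C)=[CH:6]/C)[CH:8]=O`, C9 carries an imine nitrogen, an amine nitrogen and the aldehyde carbon C8. The amine nitrogen links C9 to C5, which bears a methyl group and is doubly bonded to C6; C6 has a methyl group of its own. In the product `[H]/N=[C:9]1/N[C:5]1(C)[CH:6](C)[CH:8]=O`, C5, C9 and the amine nitrogen make up a three-membered ring, and the aldehyde group now stands on C6.

Which bonds have to change for that? C9-C5 forms. C8-C6 forms. C9-C8 breaks. C5-C6 drops to a single bond. The aldehyde group leaves C9 and arrives at C6 in the same step in which the small ring closes. At the saddle point the reacting atoms C9, C5, C6 and C8 form a ring of four atoms.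

How high is the barrier of such a step, and how does the number depend on the level named beside it? An answer needs a convention: the level is B3LYP-D3(BJ)/def2-SVP in the gas phase and the energies are given in electronic energy, unless something else is named; a barrier is counted from the minimum at the reactant end of the path. The saddle point and the two minima beside it were optimised at that level, and every other level is a single point on those geometries.

What does each level give for the barrier? In the calculation, on the geometries optimised at B3LYP-D3(BJ)/def2-SVP, the saddle point's and those of the minima on both sides, the barrier in electronic energy above the minimum at the reactant end of the path in the gas phase comes to 70.1 kcal/mol at B3LYP-D3(BJ)/def2-SVP, 71.5 kcal/mol at B3LYP/def2-SVP, 67.8 kcal/mol at M06-2X/def2-TZVP and 68.6 kcal/mol at ωB97M-V/def2-TZVP.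

And the energy between the two minima? At the geometry's own level the calculation finds a reaction energy in electronic energy between the minima at the two ends of the path at B3LYP-D3(BJ)/def2-SVP in the gas phase that comes to 20.4 kcal/mol. Next stands a reaction energy in electronic energy between the minima at the two ends of the path at B3LYP/def2-SVP//B3LYP-D3(BJ)/def2-SVP in the gas phase that comes to 21.1 kcal/mol. Then comes a reaction energy in electronic energy between the minima at the two ends of the path at M06-2X/def2-TZVP//B3LYP-D3(BJ)/def2-SVP in the gas phase that comes to 15.5 kcal/mol. The remaining level yields a reaction energy in electronic energy between the minima at the two ends of the path at ωB97M-V/def2-TZVP//B3LYP-D3(BJ)/def2-SVP in the gas phase that comes to 15.8 kcal/mol.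

What is the shift of the barrier against the geometry's own level, taken in that order? Going from B3LYP-D3(BJ)/def2-SVP to B3LYP/def2-SVP//B3LYP-D3(BJ)/def2-SVP, in electronic energy in the gas phase, raises the barrier, counted from the minimum at the reactant end of the path, by 1.4 kcal/mol. Going from B3LYP-D3(BJ)/def2-SVP to M06-2X/def2-TZVP//B3LYP-D3(BJ)/def2-SVP, in electronic energy in the gas phase, lowers the barrier, counted from the minimum at the reactant end of the path, by 2.3 kcal/mol. Going from B3LYP-D3(BJ)/def2-SVP to ωB97M-V/def2-TZVP//B3LYP-D3(BJ)/def2-SVP, in electronic energy in the gas phase, lowers the barrier, counted from the minimum at the reactant end of the path, by 1.5 kcal/mol.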